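The bonds to make and break, read off the drawing: `C[C:8]1=[CH:2]C[CH:4]=[CH:5]1.FC(F)(F)[CH:1]=[O:3]>>C[C:8]1=[CH:5][C@H:4]2C[C@@H:2]1[O:3][C@@H:1]2C(F)(F)F`. C4-C1 and C2-O3 are the new bonds. C1-O3, C8-C2 and C4-C5 each drop to a single bond, and C5-C8 rises to a double bond.

The step drawn here, read from left to right, is a hetero-Diels-Alder reaction of a diene with a heterodienophile.

Left side, the carbon partner: a cyclopentadiene, a five-membered ring with double bonds at C8-C2 and C4-C5, linked by the single bond C5-C8. C8 bears a methyl group, and an unlabelled methylene carbon joins C2 and C4. Left side, the other partner: trifluoroacetaldehyde, with C1 bearing a hydrogen and the trifluoromethyl group and double-bonded to O3. C2, C4 and C5 each bear one hydrogen.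

Right side: one bicyclic molecule, and no atom pair has come apart. A six-membered ring runs through C2, C8, C5, C4, C1 and O3. The methylene carbon spans that ring as a one-atom bridge between the bridgeheads C2 and C4, which gives another ring of five atoms: C2, O3, C1, C4 and the methylene carbon. O3 is now an ether oxygen between C1 and C2. The ring alkene is C5-C8, with the methyl group on C8. C1, C2 and C4 are drawn as stereocentres.

Each reaction energy is taken between the separate, relaxed molecules of the two sides; the geometries come from B3LYP-D3(BJ)/def2-SVP and stay the same at both levels; the energies are electronic, in the gas phase. The reaction energy of this step is -20.5 kcal/mol at B3LYP-D3(BJ)/def2-SVP, -13.1 kcal/mol at B3LYP-D3(BJ)/def2-TZVP: the reaction energy shifts by +7.4 kcal/mol. For this class (648 counted steps), the median shift is +6.6 kcal/mol and eight of ten fall between +4.2 kcal/mol and +7.8 kcal/mol; among those counted, this step lies inside that span. For a further step in this class, add 6.6 kcal/mol to its reaction energy at B3LYP-D3(BJ)/def2-SVP to estimate the one at B3LYP-D3(BJ)/def2-TZVP, give or take 2.4 kcal/mol (how far the span above reaches from its median); the margin is on the shift between the two levels alone, not on how accurate either level is. Applied to this step, the rule turns -20.5 kcal/mol into -13.9 kcal/mol (plus 6.6 kcal/mol), against -13.1 kcal/mol at B3LYP-D3(BJ)/def2-TZVP; the difference, 0.8 kcal/mol, is inside the margin. On the same geometries the more reliable ωB97M-V/def2-TZVP gives this step a reaction energy of -21.8 kcal/mol.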